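A forecaster looking at this step could see the structures and the bonds that change, and could see no number from any calculation. The step as drawn is `C[B:3](C)[C@H:2]1[CH:6]=[CH:7][C:9](c2ccc(F)cc2)=[CH:1]1>>C[B:3](C)[C@@H:6]1[CH:2]=[CH:1][C:9](c2ccc(F)cc2)=[CH:7]1`. Each side has a five-membered carbon ring. The dimethylboryl group stands on the saturated ring carbon, and a fluorinated aryl group stands on C9. On the left B3 is bonded to C2; on the right it is bonded to C6. So B3-C6 forms and B3-C2 breaks. In the ring, C2-C1 and C7-C9 rise to a double bond, while C6-C7 and C9-C1 drop to a single bond. The step drawn here, read from left to right, is a [1,5]-sigmatropic shift of a boryl group around a cyclopentadiene ring. The two sides of this step are mirror images of one molecule, which a drawing without stereo marks does not show: the step is degenerate.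

What could be argued from that alone? The forecaster reasoned that the empty orbital on boron would make the step easy. It pictured boron bridging C2 and C6 at the transition state. The forecaster reasoned that the aryl group would stand in the same position relative to the saturated carbon on both sides, so the two ends should be almost equal in energy and the transition state should lie midway between them. The two partial bonds to boron should be stretched well beyond a normal single bond and essentially equal. The forecaster expected a fast walk around the ring and a barrier to match.

Several things now have to be known: how long the bonds are, how far they have come, and how high the barrier stands. A stretch needs a baseline. What are the bonds to boron at the two ends of the path? The optimised reactant has B3-C2 measuring 1.62 Å at the reactant end of the path. The other end has B3-C6 measuring 1.61 Å at the product end of the path.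

And at the saddle point? The optimised structure has B3-C6 measuring 1.80 Å at the transition state. The forecast of 1.93 Å for B3-C6 is 0.13 Å longer than the calculated value and counts as a hit. The same structure has B3-C2 measuring 1.79 Å. As for the departing bond, the forecast of 1.93 Å for B3-C2 is 0.14 Å longer than the calculated value and counts as a hit. B3-C6 at the transition state, 1.80 Å, and B3-C2, 1.79 Å, are about the same.

A length alone leaves open how much bonding is present at that point. The charges are IAO charges and the bond orders are of Wiberg's kind, in the IAO basis, at B3LYP-D3(BJ)/def2-SVP. The saddle point carries a B3-C6 bond order of 0.52 at the transition state and a B3-C2 bond order of 0.52. Around the ring, the calculation has a C2-C1 bond order of 1.30 and a C6-C7 bond order of 1.30. The other pair of ring bonds comes with a C7-C9 bond order of 1.39 and a C9-C1 bond order of 1.39.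

Where on the path does that place the saddle point? B3-C6 has covered 53% of the way to its product bond order. B3-C2 has covered 46% of the way to its product bond order. The two forming and breaking bonds have made 50% of their change in bond order on average. The blind forecast that the transition state would be central holds: the transition state is central.

Does charge move between boron and the ring on the way there? The reactant carries 0.35 e on B3 at the reactant end of the path, -0.23 e on C2 and -0.14 e on C6. The saddle point carries 0.29 e on B3 at the transition state, -0.19 e on C2 and -0.19 e on C6.

That leaves the energy. For the energies, the level is ωB97M-V/def2-TZVP//B3LYP-D3(BJ)/def2-SVP in the gas phase and the energies are given in free energy (harmonic, 1 atm), unless something else is named; a barrier is counted from the reactant at its lowest located minimum. Do the two ends of the path differ? The calculation arrives at a 0.0 kcal/mol reaction energy in free energy (harmonic, 1 atm) between the separate, relaxed molecules of the two sides at ωB97M-V/def2-TZVP//B3LYP-D3(BJ)/def2-SVP in the gas phase.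

Does the surrounding medium matter? In the calculation, going from the gas phase to the SMD (solvation model based on density) continuum model of toluene at B3LYP-D3(BJ)/def2-SVP, in electronic energy, moves the barrier, counted from the reactant at its lowest located minimum, by 0.0 kcal/mol, which counts as about the same. Likewise, going from the gas phase to the SMD (solvation model based on density) continuum model of acetonitrile at B3LYP-D3(BJ)/def2-SVP, in electronic energy, moves the barrier, counted from the reactant at its lowest located minimum, by 0.1 kcal/mol, which counts as about the same.

How high is the climb itself, and how much does it depend on the method? With the saddle point and the minima on both sides kept as optimised at B3LYP-D3(BJ)/def2-SVP, the barrier in free energy (harmonic, 1 atm) above the reactant at its lowest located minimum in the gas phase comes to 5.7 kcal/mol at B3LYP-D3(BJ)/def2-SVP, 4.2 kcal/mol at M06-2X/6-311+G(d,p), 3.6 kcal/mol at M06-2X/6-31G(d), 5.6 kcal/mol at ωB97X-D/def2-TZVP and 5.1 kcal/mol at ωB97M-V/def2-TZVP. The blind forecast of 11.0 kcal/mol for the barrier in free energy (harmonic, 1 atm) above the reactant at its lowest located minimum at ωB97M-V/def2-TZVP//B3LYP-D3(BJ)/def2-SVP in the gas phase lies 5.9 kcal/mol over the calculated value.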